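`C=CC[N:3]=[N+:1]=[N-:2].C[C:7](C)=[CH2:4]`

Two bonds have to be made, N3-C4 and N2-C7, and as drawn no bond is broken outright. The allyl azide `C=CC[N:3]=[N+:1]=[N-:2]` offers N3, which carries the allyl group, and the terminal N2, which carries the formal negative charge; N1 between them carries the formal positive charge. The alkene `C[C:7](C)=[CH2:4]` offers its methylene end C4 and the carbon C7, which bears two methyl groups. In the product `C=CC[N:3]1[N:1]=[N:2][C:7](C)(C)[CH2:4]1` N3 is joined to C4 and N2 to C7, so a five-membered ring closes. Within it, C4-C7 drops to a single bond and N3-N1 drops to a single bond. At the saddle point the reacting atoms form a ring of five atoms.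

The saddle point and the minima on both sides were optimised once, and every further level is a single point on those geometries. What remains open is how high the barrier of this one step comes out at each level, what reaction energy accompanies it, and how large each displacement against the level of the geometries is. A convention comes before the energies: the level is B3LYP-D3(BJ)/def2-SVP in the gas phase and the energies are given in electronic energy, unless something else is named; a barrier is counted from the separated molecules.

For this cycloaddition, on the geometries optimised at B3LYP-D3(BJ)/def2-SVP, the saddle point's and those of the minima on both sides, the barrier in electronic energy above the separated molecules in the gas phase comes to 15.0 kcal/mol at B3LYP-D3(BJ)/def2-SVP, 22.9 kcal/mol at B3LYP/def2-SVP, 19.7 kcal/mol at B3LYP-D3(BJ)/def2-TZVP, 14.9 kcal/mol at PBE0-D3(BJ)/def2-SVP, 18.9 kcal/mol at PBE0-D3(BJ)/def2-TZVP and 23.8 kcal/mol at ωB97X-D/def2-TZVP.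

The reaction energies are a separate matter. The level of the geometries yields a reaction energy in electronic energy between the separate, relaxed molecules of the two sides at B3LYP-D3(BJ)/def2-SVP in the gas phase that comes to -29.3 kcal/mol. The single point with the dispersion term left out has a reaction energy in electronic energy between the separate, relaxed molecules of the two sides at B3LYP/def2-SVP//B3LYP-D3(BJ)/def2-SVP in the gas phase that comes to -22.7 kcal/mol. Next stands a reaction energy in electronic energy between the separate, relaxed molecules of the two sides at B3LYP-D3(BJ)/def2-TZVP//B3LYP-D3(BJ)/def2-SVP in the gas phase that comes to -22.5 kcal/mol. The next two levels in the series supply a reaction energy in electronic energy between the separate, relaxed molecules of the two sides at PBE0-D3(BJ)/def2-SVP//B3LYP-D3(BJ)/def2-SVP in the gas phase that comes to -36.9 kcal/mol and a reaction energy in electronic energy between the separate, relaxed molecules of the two sides at PBE0-D3(BJ)/def2-TZVP//B3LYP-D3(BJ)/def2-SVP in the gas phase that comes to -31.7 kcal/mol. The series closes with a reaction energy in electronic energy between the separate, relaxed molecules of the two sides at ωB97X-D/def2-TZVP//B3LYP-D3(BJ)/def2-SVP in the gas phase that comes to -29.6 kcal/mol.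

The shifts of the barrier are taken in the same order of levels. Going from B3LYP-D3(BJ)/def2-SVP to B3LYP/def2-SVP//B3LYP-D3(BJ)/def2-SVP, in electronic energy in the gas phase, raises the barrier, counted from the separated molecules, by 7.8 kcal/mol. Going from B3LYP-D3(BJ)/def2-SVP to B3LYP-D3(BJ)/def2-TZVP//B3LYP-D3(BJ)/def2-SVP, in electronic energy in the gas phase, raises the barrier, counted from the separated molecules, by 4.6 kcal/mol. Going from B3LYP-D3(BJ)/def2-SVP to PBE0-D3(BJ)/def2-SVP//B3LYP-D3(BJ)/def2-SVP, in electronic energy in the gas phase, moves the barrier, counted from the separated molecules, by 0.1 kcal/mol, which counts as about the same. Going from B3LYP-D3(BJ)/def2-SVP to PBE0-D3(BJ)/def2-TZVP//B3LYP-D3(BJ)/def2-SVP, in electronic energy in the gas phase, raises the barrier, counted from the separated molecules, by 3.9 kcal/mol. Finally, going from B3LYP-D3(BJ)/def2-SVP to ωB97X-D/def2-TZVP//B3LYP-D3(BJ)/def2-SVP, in electronic energy in the gas phase, raises the barrier, counted from the separated molecules, by 8.8 kcal/mol.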